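Question: in the step `N#Cc1ccc([N:9]=[N+:7]=[N-:1])cc1.C1[CH:3]=[CH:2]1>>N#Cc1ccc([N:9]2[N:7]=[N:1][C@@H:2]3C[C@H:3]23)cc1`, which bonds change and how high is the barrier?

Answer: N9-C3 and N1-C2 are the two bonds that have to be made, and no bond breaks. N9-N7 drops to a single bond, and C3-C2 drops to a single bond. N7-N1 is drawn as a double bond on both sides of the arrow.

Now the partners. The azide `N#Cc1ccc([N:9]=[N+:7]=[N-:1])cc1` carries a chain of three nitrogens, N9, N7 and N1. N9 is attached to the benzene ring, N7 bears a formal positive charge and N1 a formal negative charge. The cyano group stands on the ring carbon para to N9, and it is drawn the same way on both sides. The cyclopropene `[CH:2]1=[CH:3]C1` is a three-membered ring: C2 and C3 are its two doubly bonded carbons, each with one hydrogen, and a methylene carbon is the third member.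

Next, the ends of the chain. N9 meets C3 and N1 meets C2, while N7, in the middle, stays bonded to N9 and N1 alone. N9-C3 and N1-C2 close in the same step. At the saddle point the reacting atoms form a ring of five atoms: N9, N7, N1, C2 and C3.

The product is `N#Cc1ccc([N:9]2[N:7]=[N:1][C@@H:2]3C[C@@H:3]32)cc1`. It holds a five-membered ring in which the azide supplies three nitrogens and the cyclopropene supplies two carbons. C2 and C3 stay bonded to each other, and this edge is shared with the three-membered ring. The methylene carbon stands outside the five-membered ring. N9 now has three neighbours: the benzene ring, N7 and C3. Both formal charges are gone, and the product is drawn neutral throughout.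

Each number in a solvent rests on single points at the gas-phase geometries, in electronic energy at B3LYP-D3(BJ)/def2-SVP, and is set against the gas phase; the barrier is counted from the complex of the two partners; up to 0.5 kcal/mol counts as about the same.

The calculation gives this step a barrier of 13.0 kcal/mol in the gas phase.

In acetonitrile the conductor-like model raises the barrier by 0.3 kcal/mol and SMD lowers it by 0.6 kcal/mol: the first counts as about the same as in the gas phase.

In toluene the conductor-like model raises the barrier by 0.2 kcal/mol and SMD lowers it by 0.9 kcal/mol: the first counts as about the same as in the gas phase.

In the conductor-like model the barrier comes out about the same in acetonitrile and in toluene: 0.1 kcal/mol apart.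

The charges are IAO charges.

The labelled atoms are N9, N7 and N1 of the azide chain and C2 and C3 of the cyclopropene ring, and the bonds that change at them are N9-C3, N1-C2, N9-N7, N7-N1 and C3-C2.

The labelled atoms bear 0.23 e less charge, whatever its sign, at the transition state than at the reactant end of the path.

Of every 100 steps computed alike whose labelled atoms bear over 0.10 e less charge, signs aside, at the transition state, acetonitrile in the conductor-like model lowers the barrier in 31, leaves it about the same in 35 and raises it in 34: this step is one of the 35 with about the same barrier; in SMD acetonitrile lowers this step's barrier.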